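The ring of atoms in which the bonds change comes out of the labels in the reaction as drawn: `CC(=O)[CH:9]=[N+:4]=[N-:6].C/[N:2]=[CH:1]/CC(F)F>>CC(=O)[C@@H:9]1[N:4]=[N:6][N:2](C)[C@H:1]1CC(F)F`. The step drawn here, read from left to right, is a 1,3-dipolar cycloaddition of a diazo compound to an imine. At the saddle point the reacting atoms C9, N4, N6, N2 and C1 form a ring of five atoms, and the carbonyl group of the acetyl on C9 is s-cis to the C9-N4 bond.

Three of those atoms come from the diazo compound `CC(=O)[CH:9]=[N+:4]=[N-:6]`. C9 is the diazo carbon. It bears one hydrogen and an acetyl group, a carbonyl carbon with a methyl group on it, and it is double-bonded to N4. N4 carries the formal plus charge and is double-bonded to N6, the end nitrogen, which carries the formal minus charge.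

The other two atoms come from the imine `C/[N:2]=[CH:1]/CC(F)F`. C1 bears one hydrogen and a difluoroethyl side chain, a methylene carbon joined to a carbon with two fluorines and one hydrogen. N2 bears a methyl group and is double-bonded to C1, and the methyl group and the side chain are drawn on opposite sides of that double bond.

Two bonds form, each joining one molecule to the other. C9-C1 forms between the diazo carbon and the imine carbon, and N6-N2 forms between the end nitrogen and the imine nitrogen. C9-N4 drops to a single bond, and C1-N2 drops to a single bond. N4-N6 is drawn as a double bond on both sides of the reaction. No bond breaks in the drawing.

What is new in the product `CC(=O)[C@@H:9]1[N:4]=[N:6][N:2](C)[C@H:1]1CC(F)F` is a neutral five-membered ring, three nitrogens in a row closed by two carbons; C9 and C1 are now stereocentres, and N2 has three single bonds.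

B3LYP-D3(BJ)/def2-SVP for energies, geometries and harmonic frequencies alike, ideal gases at 298.15 K and 1 atm each; in this class two molecules meet at the saddle point, and barriers count from the separated molecules. A Gibbs free energy of activation adds to the electronic barrier the changes in zero-point energy, thermal enthalpy and, times minus the temperature, entropy. In electronic energy 18.4 kcal/mol, in free energy 33.8 kcal/mol: this reaction's correction comes to +15.4 kcal/mol. Two molecules become one unit at the saddle point, so free motion turns into vibration: the entropy term alone comes to +14.5 kcal/mol. Four in five of 54 counted reactions of the class show a correction from +13.8 kcal/mol to +15.8 kcal/mol, median +14.7 kcal/mol; here it lies inside that range. Among these reactions a correction of +14.7 kcal/mol brought the electronic barrier to the one in free energy, within a margin of 1.1 kcal/mol, in at least four cases in five. Here: 33.1 kcal/mol by the sum, 33.8 kcal/mol by the calculation: 0.7 kcal/mol apart, inside the margin.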